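Which bonds have to be made, and which have to change, among the labelled atoms of `CC[N+:1](=[CH2:2])[O-:7].C/[CH:9]=[N:3]/C>>CC[N:1]1[CH2:2][N:3](C)[C@@H:9](C)[O:7]1`? The step drawn here, read from left to right, is a 1,3-dipolar cycloaddition of a nitrone to an imine. C2-N3 and O7-C9 are the two new bonds. C2-N1 drops to a single bond, and N3-C9 drops to a single bond. N1-O7 is drawn as a single bond on both sides of the arrow, and no bond is drawn as breaking.

What does the nitrone bring to these changes? Its nitrogen, N1, carries an ethyl group and the formal positive charge. N1 is joined by a double bond to C2 and by a single bond to O7, which carries the formal negative charge. C2 is a methylene end with two hydrogens. The chain C2, N1, O7 therefore has a carbon at one end and an oxygen at the other, and these two ends are the atoms that take up the new bonds.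

What does the imine bring? C9 carries a methyl group and one hydrogen, N3 carries a methyl group, and the double bond joins the two atoms. The two methyl groups stand trans across that bond as drawn, and the molecule has no formal charge. Its nitrogen, N3, pairs with C2, and its carbon, C9, pairs with O7.

What shape do the reacting atoms take at the saddle point? They form a ring of five atoms, and the transition state is endo.

What is new in the product? It has a neutral five-membered ring with no double bond, closed by C2-N3 and O7-C9, and the formal charges are gone. C9 is now a stereocentre, drawn as one enantiomer.

Barriers from the separated molecules, in electronic energy, in the gas phase, on geometries optimised at B3LYP-D3(BJ)/def2-SVP. +4.6 kcal/mol: by so much this step's barrier moves from B3LYP-D3(BJ)/def2-SVP, 13.2 kcal/mol, to B3LYP-D3(BJ)/def2-TZVP, 17.8 kcal/mol. In its class, 47 steps computed alike, the same change comes to +5.0 kcal/mol in the median and to between +4.0 kcal/mol and +6.0 kcal/mol in eight of ten: this step lies inside that span. A next step of this class computed alike: its barrier at B3LYP-D3(BJ)/def2-SVP plus the class's median, give or take 1.0 kcal/mol, is what to expect at B3LYP-D3(BJ)/def2-TZVP: it held in eight of ten or more of these steps. For this step the sum is 18.2 kcal/mol and the barrier at B3LYP-D3(BJ)/def2-TZVP 17.8 kcal/mol: 0.4 kcal/mol apart, within the allowance; taken as it is, the barrier at B3LYP-D3(BJ)/def2-SVP misses that at B3LYP-D3(BJ)/def2-TZVP by 4.6 kcal/mol; this step is itself among the 47 steps counted.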